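Start with the drawn amide, `C[C:4](=[O:6])[N:2](C)[SiH2:1]C(F)F`. Si1 sits on N2, and N2 also carries a methyl group and C4. C4 is the carbonyl carbon, double-bonded to O6 and bearing a second methyl group. Si1 has two hydrogens and a difluoromethyl group. The other member, `C[C:4](=[O:6])[N:2](C)[SiH2:1]C(F)(F)F`, is the same molecule with a trifluoromethyl group on Si1. The one change is a hydrogen swapped for a fluorine on the carbon bound to Si1. That carbon changes no bond in the reaction, but it stands right next to Si1, an atom that gains one bond and loses one. The step itself, for the difluoromethyl member: `C[C:4](=[O:6])[N:2](C)[SiH2:1]C(F)F>>C/[C:4]([O:6][SiH2:1]C(F)F)=[N:2]\C`. Si1-O6 forms and Si1-N2 breaks, while C4-O6 drops to a single bond and N2-C4 rises to a double bond. Both products carry the silicon on O6.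

The forecaster pictured Si1 bridging N2 and O6 at the saddle point. It reasoned that the barrier would depend on how readily Si1 would accept an extra donor. One more fluorine should pull harder on Si1 and make it a stronger Lewis acid. That added acidity should help the bridging arrangement more than the reactant, and the trifluoromethyl member was expected to have the lower barrier. The forecaster also reasoned that a single fluorine should shift the barrier by a limited amount.

Unless something else is named, an energy here is an electronic energy at ωB97M-V/def2-TZVP on geometries from B3LYP-D3(BJ)/def2-SVP in the gas phase, and a barrier is counted from the reactant at its lowest located minimum. On the direction of the effect, the blind forecast that the trifluoromethyl member would have the lower barrier holds: the barrier in electronic energy above the reactant at its lowest located minimum at ωB97M-V/def2-TZVP//B3LYP-D3(BJ)/def2-SVP in the gas phase for the difluoromethyl member, 11.2 kcal/mol, is higher than that for the trifluoromethyl member, 6.7 kcal/mol. The blind forecast of 1.5 kcal/mol for the gap by which the trifluoromethyl member would lie below the other, both barriers taken in electronic energy above the reactant at its lowest located minimum at ωB97M-V/def2-TZVP//B3LYP-D3(BJ)/def2-SVP in the gas phase, came out 3.0 kcal/mol too small. Read from one member to the other, the barrier in electronic energy above the reactant at its lowest located minimum at ωB97M-V/def2-TZVP//B3LYP-D3(BJ)/def2-SVP in the gas phase of the difluoromethyl member lies 4.5 kcal/mol above that of the trifluoromethyl member. For a second reading of the pair, the barrier in electronic energy above the reactant at its lowest located minimum at B3LYP-D3(BJ)/def2-SVP in the gas phase for the trifluoromethyl member, 9.1 kcal/mol, is lower than that for the difluoromethyl member, 13.3 kcal/mol.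

Next come the two saddle points, one bond at a time. By bond order is meant the Wiberg bond order in the IAO basis, by charge the IAO charge, at B3LYP-D3(BJ)/def2-SVP. Si1 carries the varied group. The distances to ask about are Si1-O6 and Si1-N2. For the forming bond, Si1-O6 at the transition state of the trifluoromethyl member, 1.85 Å, is shorter than that bond at the transition state of the difluoromethyl member, 1.93 Å. Then the breaking bond, where Si1-N2 at the transition state of the difluoromethyl member, 1.98 Å, is shorter than that bond at the transition state of the trifluoromethyl member, 2.06 Å.

Where does each saddle point sit along the path? The transition state of the difluoromethyl member is central, and the transition state of the trifluoromethyl member is late. Charges on the reacting atoms come next, and the two members are about the same in the charge on Si1, the charge on N2 and the charge on O6, all at the transition state. Where does the step end? For the two sides of each reaction, the reaction energy in electronic energy between the separate, relaxed molecules of the two sides at ωB97M-V/def2-TZVP//B3LYP-D3(BJ)/def2-SVP in the gas phase for the trifluoromethyl member, 4.3 kcal/mol, and that for the difluoromethyl member, 4.6 kcal/mol, are about the same.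

And does the Si1-N2 distance at the transition state go along with the barrier in this pair?

In this pair the lower barrier in electronic energy above the reactant at its lowest located minimum at ωB97M-V/def2-TZVP//B3LYP-D3(BJ)/def2-SVP in the gas phase goes with the longer Si1-N2 distance at the transition state.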